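`N#CC[N+:7]([B-:5](F)(F)[CH2:6][CH:1]=[CH2:2])=[CH2:8]`

How far can one group on N7, standing outside the ring of reacting atoms, move the barrier when an allyl chain passes from boron to carbon?

Take the cyanomethyl member as drawn: `N#CC[N+:7]([B-:5](F)(F)[CH2:6][CH:1]=[CH2:2])=[CH2:8]>>N#CC[N:7]([B:5](F)F)[CH2:8][CH2:2][CH:1]=[CH2:6]`. Start on the left side. B5 holds two fluorines and the allyl chain through C6. N7 holds B5, the cyanomethyl group and, by a double bond, the methylene carbon C8. Formal charges sit on both atoms: plus on N7, minus on B5. On the right side both charges are gone. The open end of the allyl chain, C2, has bonded to C8, and C6 has left boron. In the one drawn step, then, C2-C8 forms and C6-B5 breaks. The double bonds move as well: C1-C6 rises to a double bond, C2-C1 drops to a single bond, and N7-C8 drops to a single bond. The reacting atoms C2, C1, C6, B5, N7 and C8 form a ring of six atoms at the transition state.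

All eight members share that ring, the two fluorines on boron and the allyl chain. They differ in one place: the group on N7, the atom joined to both B5 and C8. In every member that group is attached through a carbon, and what varies is what stands on that carbon. Methyl, isopropyl, cyclobutyl and tert-butyl hold carbon and hydrogen alone. The tert-butyl starting material, `C=CC[B-](F)(F)[N+](=C)C(C)(C)C`, has three methyl groups there. In the 1,3-dioxolan-2-yl and dimethoxymethyl members the attached carbon holds two oxygens, tied into a ring in the one and separate in the other. In the difluoromethyl member, `C=CC[B-](F)(F)[N+](=C)C(F)F`, it holds two fluorines. In the cyanomethyl member it holds the cyano group.

Which of these groups gives the lowest climb, which the highest, and what changes alongside?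

Now the energies. The setting, unless another is named: electronic energy, ωB97M-V/def2-TZVP//B3LYP-D3(BJ)/def2-SVP, the gas phase, with a barrier measured from the reactant at its lowest located minimum. The members are compared by their boat transition states, and the chair ones are left out. The lowest barrier in electronic energy above the reactant at its lowest located minimum at ωB97M-V/def2-TZVP//B3LYP-D3(BJ)/def2-SVP in the gas phase in the series is 8.8 kcal/mol, for the difluoromethyl member. The highest barriers in electronic energy above the reactant at its lowest located minimum at ωB97M-V/def2-TZVP//B3LYP-D3(BJ)/def2-SVP in the gas phase in the series are about the same: 18.6 kcal/mol for the tert-butyl member and 18.3 kcal/mol for the cyclobutyl member. The eight members span a range of 9.8 kcal/mol between the lowest and the highest value of the barrier in electronic energy above the reactant at its lowest located minimum at ωB97M-V/def2-TZVP//B3LYP-D3(BJ)/def2-SVP in the gas phase in the series. For the two groups with oxygens, the barrier in electronic energy above the reactant at its lowest located minimum at ωB97M-V/def2-TZVP//B3LYP-D3(BJ)/def2-SVP in the gas phase for the 1,3-dioxolan-2-yl member, 13.9 kcal/mol, and that for the dimethoxymethyl member, 14.2 kcal/mol, are about the same. The cyanomethyl group comes with a barrier of 15.2 kcal/mol in electronic energy above the reactant at its lowest located minimum at ωB97M-V/def2-TZVP//B3LYP-D3(BJ)/def2-SVP in the gas phase for the cyanomethyl member. For isopropyl and methyl, the barrier in electronic energy above the reactant at its lowest located minimum at ωB97M-V/def2-TZVP//B3LYP-D3(BJ)/def2-SVP in the gas phase for the isopropyl member, 16.8 kcal/mol, is higher than that for the methyl member, 15.1 kcal/mol.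

Now the reaction energies. In rising order of the reaction energy in electronic energy between the reactant and the product, each at its lowest located minimum at ωB97M-V/def2-TZVP//B3LYP-D3(BJ)/def2-SVP in the gas phase: the difluoromethyl member, -35.9 kcal/mol; the 1,3-dioxolan-2-yl member, -29.5 kcal/mol; the cyanomethyl member, -27.6 kcal/mol, and the dimethoxymethyl member, -27.5 kcal/mol, about the same; the methyl member, -25.5 kcal/mol, and the isopropyl member, -25.1 kcal/mol, about the same; the tert-butyl member, -22.4 kcal/mol, and the cyclobutyl member, -22.3 kcal/mol, about the same.

Does the reaction energy go along with the barrier here?

Among the eight members, in every pair that differs in both, the lower barrier in electronic energy above the reactant at its lowest located minimum at ωB97M-V/def2-TZVP//B3LYP-D3(BJ)/def2-SVP in the gas phase goes with the lower reaction energy between the reactant and the product, each at its lowest located minimum; in one further pair the barrier differs though the reaction energy does not.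

Now the distance C6-B5 at the transition state, the bond that breaks. The optimised structures have C6-B5 measuring 1.78 Å at the transition state of the difluoromethyl member, C6-B5 measuring 1.82 Å at the transition state of the cyanomethyl member and C6-B5 measuring 1.82 Å at the transition state of the dimethoxymethyl member. Two further members carry C6-B5 measuring 1.87 Å at the transition state of the 1,3-dioxolan-2-yl member and C6-B5 measuring 1.89 Å at the transition state of the methyl member. The three groups with carbons on the attached carbon come with C6-B5 measuring 1.91 Å at the transition state of the cyclobutyl member, C6-B5 measuring 1.95 Å at the transition state of the isopropyl member and C6-B5 measuring 1.96 Å at the transition state of the tert-butyl member.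

Does the C6-B5 distance go along with the barrier?

Among the eight members, in eighteen of the twenty pairs that differ in both, the lower barrier in electronic energy above the reactant at its lowest located minimum at ωB97M-V/def2-TZVP//B3LYP-D3(BJ)/def2-SVP in the gas phase goes with the shorter C6-B5 distance at the transition state, in the other two with the longer; in three further pairs the barrier differs though that distance does not.

Bond orders are Wiberg bond orders in the IAO basis, at B3LYP-D3(BJ)/def2-SVP. How far have the two bonds come at the saddle point? In the member with two fluorines, the two forming and breaking bonds have made 32% of their change in bond order on average at the transition state of the difluoromethyl member, and the transition state of the difluoromethyl member is early. In the tert-butyl member, the two forming and breaking bonds have made 44% of their change in bond order on average at the transition state of the tert-butyl member, and the transition state of the tert-butyl member is central.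

How evenly do the two bonds change in these same two members? The calculation finds a synchronicity of 0.83 at the transition state of the difluoromethyl member and a synchronicity of 1.00 at the transition state of the tert-butyl member. For the second of them, C6-B5 and C2-C8 are about equally far along at the transition state of the tert-butyl member.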